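How close can somebody come to this step's barrier and to its transition state with nothing but the drawings in hand?

Let us begin with what the forecaster could see, and what not. It had the structures and the list of bonds that change, and it had none of the calculated numbers. The step as drawn is `C=CC1CS[C@H]2N(C([C@H]2NC(Cc2csc3ccccc32)=O)=O)C=1[C@@]([NH2+:9]CCC)(OC)[O-:10].[O:5]=[c:3]1[nH:6]cccc1>>C(Cc1c2c(cccc2)sc1)(N[C@H]1[C@H]2SCC(=C(N2C1=O)[C@@](OC)([OH:10])[NH:9]CCC)C=C)=O.[OH:5][c:3]1[n:6]cccc1`. Read the left side with care. The substrate carries O10 with a formal negative charge and N9 with a formal positive charge, and both atoms sit on the one carbon that also bears the methoxy group. The pyridone has H6 on N6, and O5 is double-bonded to C3. On the right side the former H6 sits on O10 and the former H9 sits on O5, and both formal charges are gone. Two bonds form, O10-H6 and H9-O5, and two break, N9-H9 and N6-H6. The change drawn is a proton relay via 2-pyridone which converts a zwitterionic tetrahedral adduct into the neutral one.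

What would the forecaster make of that? The forecaster reasoned that separated charges on neighbouring atoms would be very poorly stabilised. It judged that O10 would be a far stronger base than the nitrogen of the deprotonated pyridone. It thought that N9 would be a strong acid in this setting. The forecaster argued that both protons would lie in short contacts in the reactants and that only light atoms would need to move. It expected the heavy atoms to shift only slightly, because the pyridone ring would only change its bond pattern a little. The forecaster assumed that thermal and zero-point corrections would shrink the barrier further. With these reasons it guessed a figure for the barrier. The forecaster reasoned that O10 would pull H6 strongly. It pictured H6 roughly shared at the saddle point, slightly closer to O10 than to N6. It guessed a length for N6-H6 and one for O10-H6.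

Turn now to the calculation. The energies and structures were computed with OrbMol v2, a neural network potential. Values are gas-phase free energy (low modes treated after Grimme, 1 atm and 298 K), measured from the path's first minimum, if nothing else is said; at the start of the path the molecules lie together as a single complex.

How high is the step? The calculation arrives at a barrier that comes to 1.5 kcal/mol. The blind guess of 2.0 kcal/mol for the barrier lies 0.5 kcal/mol over the calculated value. Beside it stands a -1.2 kcal/mol reaction energy between the two end minima, where the products remain together as one complex. The path started from a single initial conformer.

Now the geometry around the proton H9. The reactants have N9-H9 at 1.04 Å at the path's start. The saddle point has N9-H9 at 1.10 Å at the saddle, with an H9-O5 length of 1.51 Å in the transition state. The products have H9-O5 of length 1.00 Å at the path's end.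

Bond orders are Wiberg's, taken from GFN2-xTB. On that measure the transition state carries a bond order of 0.71 for N9-H9 at the saddle and a bond order of 0.18 for H9-O5. In the pyridone ring the same picture has a bond order of 1.39 for O5-C3.

Now H6, which stands between N6 and O10. The saddle point shows a bond order of 0.35 for N6-H6 and a bond order of 0.52 for O10-H6. On the nitrogen side, the reactants have N6-H6 of length 1.05 Å in the path's first minimum, and the saddle point has N6-H6 measuring 1.36 Å at the transition state. The guess of 1.30 Å for N6-H6 is 0.06 Å shorter than the calculated value. On the oxygen side, the products have O10-H6 at 0.99 Å in the path's last minimum, and the saddle point has an O10-H6 separation of 1.14 Å at the saddle. The guess of 1.20 Å for O10-H6 is 0.06 Å longer than the calculated value. The potential was trained to match ωB97M-V/def2-TZVPD. A fit to DFT on related steps lowered the energy of the saddle point by three tenths of a kcal/mol.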